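Let us put on the board what the forecaster could see, and what it could not. It could see the open chain `C/[CH:6]=[C:8](\N)[C:2](N)=[CH2:4]` and the ring `C[CH:6]1[CH2:4][C:2](N)=[C:8]1N`, the bonds that change, and the question asked. It saw no number from any calculation.

We read the drawing ourselves. C6 carries a methyl group and a hydrogen, and C4 is a methylene end. Between them stand C8 and C2, each with an amino group. In the ring, C6-C4 forms as a new bond. C8-C6 drops to a single bond, and C2-C4 drops to a single bond as well. C8-C2 rises to a double bond, so the two amino groups end up on the ring's one double bond. The reacting atoms make a ring of four atoms.

Now the forecast. The forecaster reasoned that closing an open chain of this kind to a four-membered ring should cost energy overall. It reasoned that the barrier should therefore be high, since the climb would contain the cost of the reaction itself. The forecaster thought that the two amino groups would make the ring's double bond more stable, and that this should take something off the barrier. The methyl group on the chain end was expected to change the height only slightly. For the look of the saddle point, the forecaster argued that an energy-consuming closure should have a transition state like the ring, with the chain ends already brought near one another. The new bond was expected to be shorter than a mere contact and longer than a finished single bond.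

Then we turn to what the calculation gives, geometry to begin with. On the shape of the path, the path has a single stage. The saddle point shows a single imaginary frequency of 559i cm-1. It also shows a C6-C4 distance of 2.14 Å at the transition state, and the ring ends up with a C6-C4 distance of 1.57 Å at the product end of the path.

How far have the bonds gone at that point? A word on terms: by bond order is meant the Wiberg bond order in the IAO basis, by charge the IAO charge, at B3LYP-D3(BJ)/def2-SVP. The calculation gives a bond order of 0.60 for C6-C4 at the transition state, and C6-C4 has made 59% of its change in bond order. Around the ring it gives a bond order of 1.26 for C8-C6, a bond order of 1.43 for C8-C2 and a bond order of 1.28 for C2-C4. For the two chain ends we also have charges. The calculation gives C6 with a charge of -0.22 e at the reactant end of the path and C4 with a charge of -0.40 e. At the saddle point it gives C6 with a charge of -0.13 e at the transition state and C4 with a charge of -0.32 e.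

Only now do we need energies, and we fix the convention once: what follows is electronic energy at ωB97M-V/def2-TZVP on geometries from B3LYP-D3(BJ)/def2-SVP in the gas phase wherever nothing else is named, with each barrier counted from the minimum at the reactant end of the path. For the height of the climb, the same saddle point gives a barrier in electronic energy above the minimum at the reactant end of the path in the gas phase of 42.1 kcal/mol at B3LYP-D3(BJ)/def2-SVP, 44.1 kcal/mol at M06-2X/def2-TZVP and 42.7 kcal/mol at ωB97M-V/def2-TZVP. For the balance between chain and ring, the calculation gives a reaction energy of 8.7 kcal/mol in electronic energy between the minima at the two ends of the path at ωB97M-V/def2-TZVP//B3LYP-D3(BJ)/def2-SVP in the gas phase.

We go through the guesses one at a time. On the length of the new bond: the blind forecast of 2.15 Å for C6-C4 at the transition state came out 0.01 Å too long, which counts as a hit. On the height: the blind forecast of 38.0 kcal/mol for the barrier in electronic energy above the minimum at the reactant end of the path at ωB97M-V/def2-TZVP//B3LYP-D3(BJ)/def2-SVP in the gas phase came out 4.7 kcal/mol too low. On where the saddle point lies along the path: the blind forecast that the transition state would be late does not hold: the transition state is central.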